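I start from the drawing: `C[CH:5]=[N+:7]=[N-:1].CS/[CH:8]=[CH:9]/C>>CS[C@@H:8]1[N:1]=[N:7][C@H:5](C)[C@H:9]1C`. C5 carries a methyl group and sits next to N7. N1 is the terminal nitrogen. C8 carries the methylthio group, and C9 carries a methyl group.

The step drawn here, read from left to right, is a 1,3-dipolar cycloaddition of a diazo compound to an alkene.

Two bonds form: C5-C9 and N1-C8. C5-N7 drops to a single bond. C9-C8 drops to a single bond. The product ring holds five atoms: C5, N7, N1, C8 and C9.

How high is the barrier? The forecaster reasoned that a diazo compound would react most easily with an electron-poor alkene. It thought the methylthio group would make this alkene electron-rich. It thought neither orbital interaction would be strong. The forecaster expected a barrier above that of a well-matched pair. It expected three substituents on adjacent ring atoms to add to that.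

And the energy of the whole step? The forecaster expected a strongly downhill step since two pi bonds would give way to two new sigma bonds. It thought the lost conjugation at sulfur and the neighbouring substituents would take some of that back.

Now the height. I fix my terms: unless something else is named, an energy here is an electronic energy at ωB97M-V/def2-TZVP on geometries from B3LYP-D3(BJ)/def2-SVP in the gas phase and a barrier is counted from the separated molecules. The saddle point stands at a 14.4 kcal/mol barrier at ωB97M-V/def2-TZVP//B3LYP-D3(BJ)/def2-SVP in the gas phase, in electronic energy, above the separated molecules. The blind forecast of 20.0 kcal/mol for the barrier in electronic energy above the separated molecules at ωB97M-V/def2-TZVP//B3LYP-D3(BJ)/def2-SVP in the gas phase turned out 5.6 kcal/mol too high.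

I go through the kinds of energy one at a time. Zero-point energy is next, and I get a 16.1 kcal/mol barrier at ωB97M-V/def2-TZVP//B3LYP-D3(BJ)/def2-SVP in the gas phase, in electronic energy with zero-point energy, above the separated molecules.

The enthalpy of activation is the enthalpy difference between the transition state and the reactants, which carries the thermal terms on top of the zero-point energy.

The calculation puts it at a 15.2 kcal/mol barrier at ωB97M-V/def2-TZVP//B3LYP-D3(BJ)/def2-SVP in the gas phase, in enthalpy, above the separated molecules. At B3LYP-D3(BJ)/def2-SVP in the gas phase, enthalpy in place of electronic energy moves the barrier, counted from the separated molecules, by 0.8 kcal/mol: the two values count as about the same.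

Free energy comes now, and I write down a 29.2 kcal/mol barrier at ωB97M-V/def2-TZVP//B3LYP-D3(BJ)/def2-SVP in the gas phase, in free energy (harmonic, 1 atm), above the separated molecules. The low modes get their own treatment in a 29.5 kcal/mol barrier at ωB97M-V/def2-TZVP//B3LYP-D3(BJ)/def2-SVP in the gas phase, in free energy (low modes after Grimme, 1 atm), above the separated molecules. The standard state is the remaining choice, and I note a 27.3 kcal/mol barrier at ωB97M-V/def2-TZVP//B3LYP-D3(BJ)/def2-SVP in the gas phase, in free energy (harmonic, 1 M), above the separated molecules. Both choices at once give a 27.6 kcal/mol barrier at ωB97M-V/def2-TZVP//B3LYP-D3(BJ)/def2-SVP in the gas phase, in free energy (low modes after Grimme, 1 M), above the separated molecules.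

Now the zero of the count. The two partners also form a complex, and from that minimum I read an 18.9 kcal/mol barrier at ωB97M-V/def2-TZVP//B3LYP-D3(BJ)/def2-SVP in the gas phase, in electronic energy, above the complex of the two partners.

How far apart do the two zeros lie? Counted from the complex of the two partners the barrier in electronic energy at B3LYP-D3(BJ)/def2-SVP in the gas phase is 6.8 kcal/mol higher than counted from the separated molecules. Keep basis-set superposition in mind: with a double-zeta basis, partners that sit close use each other's basis functions, so the complex and the saddle point both come out a few kcal/mol too low relative to the separated molecules.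

Where does the step lead? The step has a -41.1 kcal/mol reaction energy at ωB97M-V/def2-TZVP//B3LYP-D3(BJ)/def2-SVP in the gas phase, in electronic energy, between the separate, relaxed molecules of the two sides. The blind forecast of -32.0 kcal/mol for the reaction energy in electronic energy between the separate, relaxed molecules of the two sides at ωB97M-V/def2-TZVP//B3LYP-D3(BJ)/def2-SVP in the gas phase turned out 9.1 kcal/mol too high. The path has a -36.5 kcal/mol reaction energy at ωB97M-V/def2-TZVP//B3LYP-D3(BJ)/def2-SVP in the gas phase, in electronic energy, between the minima at the two ends of the path. I also note a -28.2 kcal/mol reaction energy at B3LYP-D3(BJ)/def2-SVP in the gas phase, in electronic energy, between the minima at the two ends of the path.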